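`COC(=O)[N:1]=[N+:2]=[N-:6].C[C:9](C)=[CH2:4]`

Look at what sits on the reacting atoms. N1, the azide nitrogen next to the carbonyl, carries a methoxycarbonyl group, N2 stands in the middle of the azide, and N6 is its bare end. On the alkene, C9 carries two methyl groups, and C4 is a plain methylene end. The step as drawn is `COC(=O)[N:1]=[N+:2]=[N-:6].C[C:9](C)=[CH2:4]>>COC(=O)[N:1]1[N:2]=[N:6][CH2:4][C:9]1(C)C`. As drawn, from left to right, this step is a 1,3-dipolar cycloaddition of an azide to an alkene. N1-C9 forms and N6-C4 forms. C9-C4 drops to a single bond, and N1-N2 drops to a single bond. The product is a ring of five atoms, three nitrogens and two carbons.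

The forecaster reasoned that the methoxycarbonyl group should lower the unoccupied orbital of the azide and help the alkene with its two methyl groups. It expected only a moderate orbital match. The forecaster thought the two methyl groups on C9 meeting the group on N1 would push the barrier up. It reasoned that the azide would have to bend and the alkene pyramidalize. The forecaster reasoned that a carbon-carbon pi bond and a weak nitrogen-nitrogen pi bond would be traded for two new sigma bonds. It expected the closed ring and the lost stabilization of the azide to eat into that gain. Overall the step should release energy.

So how high is the climb? Here the level is ωB97M-V/def2-TZVP//B3LYP-D3(BJ)/def2-SVP in the gas phase, energies are told in electronic energy and a barrier is measured from the complex of the two partners, save where something else is named. The calculation finds a 23.7 kcal/mol barrier at ωB97M-V/def2-TZVP//B3LYP-D3(BJ)/def2-SVP in the gas phase, in electronic energy, above the complex of the two partners. The blind forecast of 23.0 kcal/mol for the barrier in electronic energy above the complex of the two partners at ωB97M-V/def2-TZVP//B3LYP-D3(BJ)/def2-SVP in the gas phase lies 0.7 kcal/mol under the calculated value and counts as a hit.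

That same saddle point can be quoted in other kinds of energy. The first correction brings a 23.8 kcal/mol barrier at ωB97M-V/def2-TZVP//B3LYP-D3(BJ)/def2-SVP in the gas phase, in electronic energy with zero-point energy, above the complex of the two partners. Next comes a 22.9 kcal/mol barrier at ωB97M-V/def2-TZVP//B3LYP-D3(BJ)/def2-SVP in the gas phase, in enthalpy, above the complex of the two partners. The step then shows a 25.5 kcal/mol barrier at ωB97M-V/def2-TZVP//B3LYP-D3(BJ)/def2-SVP in the gas phase, in free energy (harmonic, 1 atm), above the complex of the two partners. The treatment of low modes after Grimme gives each vibration an entropy between that of a harmonic oscillator and that of a free rotor, closer to the rotor the softer the vibration, while zero-point energy and enthalpy stay harmonic. Treated this way, the saddle point has a 25.0 kcal/mol barrier at ωB97M-V/def2-TZVP//B3LYP-D3(BJ)/def2-SVP in the gas phase, in free energy (low modes after Grimme, 1 atm), above the complex of the two partners. A change of standard state brings a 25.5 kcal/mol barrier at ωB97M-V/def2-TZVP//B3LYP-D3(BJ)/def2-SVP in the gas phase, in free energy (harmonic, 1 M), above the complex of the two partners. The same standard state with the Grimme treatment brings a 25.0 kcal/mol barrier at ωB97M-V/def2-TZVP//B3LYP-D3(BJ)/def2-SVP in the gas phase, in free energy (low modes after Grimme, 1 M), above the complex of the two partners.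

Now the method, with the structures left as they are. One set of structures, the saddle point and the minima on both sides as optimised at B3LYP-D3(BJ)/def2-SVP, gives a barrier in electronic energy above the complex of the two partners in the gas phase of 18.6 kcal/mol at B3LYP-D3(BJ)/def2-SVP, 17.3 kcal/mol at B3LYP/6-31G(d), 18.4 kcal/mol at PBE0-D3(BJ)/def2-SVP, 22.5 kcal/mol at ωB97X-D/def2-SVP and 23.7 kcal/mol at ωB97M-V/def2-TZVP. Taken one at a time, set against B3LYP-D3(BJ)/def2-SVP, B3LYP/6-31G(d)//B3LYP-D3(BJ)/def2-SVP lowers the barrier, counted from the complex of the two partners, by 1.3 kcal/mol; both barriers are in electronic energy in the gas phase. Then, set against B3LYP-D3(BJ)/def2-SVP, PBE0-D3(BJ)/def2-SVP//B3LYP-D3(BJ)/def2-SVP moves the barrier, counted from the complex of the two partners, by 0.2 kcal/mol: the two values count as about the same; both barriers are in electronic energy in the gas phase. And set against B3LYP-D3(BJ)/def2-SVP, ωB97X-D/def2-SVP//B3LYP-D3(BJ)/def2-SVP raises the barrier, counted from the complex of the two partners, by 3.9 kcal/mol; both barriers are in electronic energy in the gas phase.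

Solvent comes last. At B3LYP-D3(BJ)/def2-SVP, in electronic energy, a conductor-like polarizable continuum model of acetonitrile in place of the gas phase moves the barrier, counted from the complex of the two partners, by 0.1 kcal/mol: the two values count as about the same. At B3LYP-D3(BJ)/def2-SVP, in electronic energy, the SMD (solvation model based on density) continuum model of acetonitrile in place of the gas phase moves the barrier, counted from the complex of the two partners, by 0.7 kcal/mol: the two values count as about the same. At B3LYP-D3(BJ)/def2-SVP, in electronic energy, a conductor-like polarizable continuum model of toluene in place of the gas phase moves the barrier, counted from the complex of the two partners, by 0.1 kcal/mol: the two values count as about the same.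

That leaves the closed ring at the end of the path. The step has a reaction energy of -23.5 kcal/mol at B3LYP-D3(BJ)/def2-SVP in the gas phase, in electronic energy, between the minima at the two ends of the path. It also has a reaction energy of -27.9 kcal/mol at ωB97M-V/def2-TZVP//B3LYP-D3(BJ)/def2-SVP in the gas phase, in electronic energy, between the minima at the two ends of the path. The blind forecast of -21.0 kcal/mol for the reaction energy in electronic energy between the minima at the two ends of the path at ωB97M-V/def2-TZVP//B3LYP-D3(BJ)/def2-SVP in the gas phase lies 6.9 kcal/mol over the calculated value.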